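Notes for later. The forecaster saw the structures, the bonds that change, the level, the medium and what was asked. It saw no number of the calculation.

The reaction as drawn: `CC(C)c1oc2cc(OC[C@@H](O)C[N@@H+:6](C(C)C)[C@@:9](Oc3ccccc3)(OC(C)(C)C)[O-:5])ccc2c(=O)c1-c1ccccc1.c1ccc[nH:11][c:2]1=[O:1]>>c1cccc(O[C@:9]([OH:5])([N:6](C[C@@H](COc2cc3c(c(=O)c(-c4ccccc4)c(C(C)C)o3)cc2)O)C(C)C)OC(C)(C)C)c1.[n:11]1cccc[c:2]1[OH:1]`

The drawing shows a proton relay by way of 2-pyridone that turns a zwitterionic tetrahedral adduct into the neutral one.

Reading the drawing: in the substrate, N6 carries H6 and a formal positive charge, and O5 carries a formal negative charge. Both N6 and O5 are bonded to C9, which also bears a phenoxy group and a tert-butoxy group. The pyridone has H11 on N11 and has O1 on C2, and C2 is bonded to N11. As drawn, O5-H11 and H6-O1 form, while N6-H6 and N11-H11 break.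

Now the forecaster's reasoning on the barrier. The forecaster judged the charge-separated adduct very unstable in the gas phase. It reasoned that neutralising the adduct should release much energy. The forecaster pictured a roomy ring that would be close to linear at both protons. It thought little reorganisation would be needed. The forecaster thought the oxygens on C9 and the cationic neighbour would temper the alkoxide. It reasoned that O5 would stay far more basic than the pyridone nitrogen would be acidic. It judged the ammonium proton quite acidic as well. The forecaster concluded that both halves should run downhill. It expected some cost from drawing the partners closer. It also expected thermal corrections on the moving protons to bring a barrier of this kind down further.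

On the lengths, the forecaster pictured a concerted but asynchronous transfer. It reasoned that the pull of the alkoxide should act most strongly on H11. The forecaster expected H11 to sit near the middle of its transfer at the transition state. It expected H11 slightly nearer O5 than N11 because an oxygen-hydrogen bond should be shorter and the nitrogen-hydrogen bond should be substantially stretched.

Now the calculation. The energies and structures rest on a neural network potential, OrbMol v2. For the energies, the scale is gas-phase free energy (298 K and 1 atm, low modes treated after Grimme), from the reactant-side minimum; at the reactant end the molecules lie together as a single complex.

The calculation returns a barrier of 4.5 kcal/mol. As for the height of the step, the blind guess of 3.0 kcal/mol for the barrier was 1.5 kcal/mol too low. The energy balance of the step is a 1.4 kcal/mol reaction energy, between the two end minima, the products staying together as one complex. At this level and from this start the step is slightly uphill, so the guesses of a large energy release and of both halves running downhill did not hold. The start is one located arrangement of the partners, in one conformer, which need not be the lowest.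

Next, the bonds. Here GFN2-xTB gave the Wiberg bond orders. The reactant side has an N6-H6 length of 1.05 Å at the path's start and an N11-H11 distance of 1.04 Å in the path's first minimum. The product side has an O5-H11 distance of 1.00 Å at the product end and an H6-O1 distance of 1.00 Å at the path's end.

For H6, the saddle point shows N6-H6 of length 1.14 Å in the transition structure and an H6-O1 distance of 1.39 Å in the transition structure. The same structure has N6-H6 with a bond order of 0.61 and H6-O1 with a bond order of 0.27.

At H11, the computed structure shows O5-H11 measuring 1.10 Å in the transition state. The guess of 1.20 Å for O5-H11 lay 0.10 Å too long. Around O5 the computation shows O5-H11 with a bond order of 0.58 and C9-O5 with a bond order of 1.11.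

In the pyridone, the computed structure has O1-C2 with a bond order of 1.35 and N11-H11 with a bond order of 0.28. The remaining distance is an N11-H11 distance of 1.43 Å in the transition structure. At this bond, the guess of 1.28 Å for N11-H11 lay 0.15 Å too short. The potential imitates ωB97M-V/def2-TZVPD. A fit to DFT on similar steps lowered the energy of the saddle point by three tenths of a kcal/mol.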